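The forecaster thought of a cyclic diene locked in its reactive shape, and that this should help. Before anything else can be judged, the step itself has to be on the table: `Cl[C:5]1=[CH:2]C[CH:4]=[CH:6]1.CC/[CH:3]=[N:7]/C>>CC[C@H:3]1[C@@H:4]2C[C@@H:2]([C:5](Cl)=[CH:6]2)[N:7]1C`. As drawn, from left to right, this step is a hetero-Diels-Alder reaction of a diene with a heterodienophile. To keep the two molecules apart, partner A is `Cl[C:5]1=[CH:2]C[CH:4]=[CH:6]1`, which bears C2, C4, C5 and C6, and partner B is `CC/[CH:3]=[N:7]/C`, which bears C3 and N7.

What can be read off the drawing? C5 bears the chlorine, and C2 and C4 are the ends of the diene, joined through a methylene group. C3 carries an ethyl group and N7 a methyl group. Two bonds form, C4-C3 and C2-N7. C3-N7 drops to a single bond, as do C5-C2 and C4-C6, while C6-C5 rises to a double bond.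

How high should the climb be, judged from the drawing alone? The forecaster reasoned that an imine would be a weak dienophile. It reasoned, probably wrongly, that the nitrogen lone pair and the lack of a strongly withdrawing group would leave the pi bond rather unpolarized; even in a plain imine that bond is polarized towards nitrogen. The forecaster assumed that no acid or metal would activate the nitrogen. From these points it inferred a figure for the barrier.

What about the two new bonds at the saddle point? The forecaster expected their lengths to differ. It reasoned that the imine carbon would be the more electrophilic end. It argued, mistakenly, that carbon-carbon bonds should reach bonding range at a shorter separation than carbon-nitrogen contacts, when in fact carbon-carbon single bonds are normally longer than carbon-nitrogen ones. It expected C4-C3 to be the shorter of the two. The lone pair and the methyl group on nitrogen should keep C2-N7 the longer one. The forecaster judged that the saddle point should sit midway along the path.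

What, then, does the calculation have to say about the height? To fix the terms, unless the sentence names something else, read every energy as electronic energy at ωB97M-V/def2-TZVP on geometries from B3LYP-D3(BJ)/def2-SVP in the gas phase and every barrier as measured from the separated molecules. What does it cost to bring the molecules into the shape of the saddle point, and what comes back once they touch? The 23.5 kcal/mol of electronic energy to distort partner A, the 17.1 kcal/mol of electronic energy to distort partner B and the electronic interaction energy of -17.4 kcal/mol between them add up to the barrier of 23.2 kcal/mol in electronic energy above the separated molecules at B3LYP-D3(BJ)/def2-SVP in the gas phase. Which molecule pays the bigger share of that cost? The electronic distortion energy of partner B at B3LYP-D3(BJ)/def2-SVP in the gas phase, 17.1 kcal/mol, is smaller than that of partner A, 23.5 kcal/mol. And which pairing of occupied and empty orbitals lies closer? The gap from the HOMO of partner B to the LUMO of partner A at B3LYP-D3(BJ)/def2-SVP, 5.8 eV, is smaller than the gap from the HOMO of partner A to the LUMO of partner B at B3LYP-D3(BJ)/def2-SVP, 6.2 eV. The climb itself comes out as a barrier that comes to 27.8 kcal/mol in electronic energy above the separated molecules at ωB97M-V/def2-TZVP//B3LYP-D3(BJ)/def2-SVP in the gas phase; the blind forecast of 27.0 kcal/mol for the barrier in electronic energy above the separated molecules at ωB97M-V/def2-TZVP//B3LYP-D3(BJ)/def2-SVP in the gas phase turned out 0.8 kcal/mol too low, which counts as a hit.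

Next comes the geometry, one new bond at a time. The optimised structure has a C4-C3 distance of 2.12 Å at the transition state; the forecast of 2.15 Å for C4-C3 turned out 0.03 Å too long, which counts as a hit. For the other new bond it has a C2-N7 distance of 2.09 Å; the forecast of 2.35 Å for C2-N7 turned out 0.26 Å too long. For scale, the finished bonds come to a C4-C3 distance of 1.57 Å at the product end of the path and a C2-N7 distance of 1.49 Å.

How much bonding has taken place at the saddle point? The charges are IAO charges and the bond orders are of Wiberg's kind, in the IAO basis, at B3LYP-D3(BJ)/def2-SVP. The saddle point carries a bond order of 0.45 for C4-C3 at the transition state and a bond order of 0.41 for C2-N7. Inside partner A the calculation finds a bond order of 1.43 for C6-C5, a bond order of 1.36 for C4-C6 and a bond order of 1.36 for C5-C2. Partner B keeps a bond order of 1.42 for C3-N7. Has charge crossed between the molecules? Partner A has given up 0.09 e of charge at the transition state, and partner B has taken up 0.09 e of charge at the transition state. One question remains: where on the path does this structure stand? On average the two forming bonds stand at 45% of their change in bond order at the transition state. The blind forecast that the transition state would be central holds: this is a central transition state.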